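What barrier and what transition state belong to the step `CC[CH2:10]/[C:7](OC)=[CH:4]\[CH:9]=[CH:11]/[CH:3]=[CH2:6]>>CC\[CH:10]=[C:7](OC)/[CH:4]=[CH:9]\[CH:11]=[CH:3]/[CH3:6]`?

On seeing the structures the forecaster pictured H10 bridging the chain ends C10 and C6 in a roughly symmetric way. The drawing supplies the atoms for that thought. C10 is a saturated carbon that carries H10 and an ethyl group, and it is joined to C7, which carries the methoxy group. From C7 the chain runs through C4, C9, C11 and C3 to C6, a terminal methylene carbon, and seven carbons make up the chain from C10 to C6. The reactant has its double bonds at C7-C4, C9-C11 and C3-C6. The product has them at C10-C7, C4-C9 and C11-C3, and C6 has become a methyl carbon. H10-C10 breaks and H10-C6 forms. Each of C10-C7, C4-C9 and C11-C3 rises to a double bond, and each of C7-C4, C9-C11 and C3-C6 drops to a single bond. As drawn, from left to right, this step is a [1,7]-sigmatropic hydrogen shift.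

Three questions stand open here: how high the saddle point lies, how long the two bonds to H10 are there, and what place on the path belongs to the saddle point. The forecaster judged the barrier from the two substituents. It reasoned that the methoxy group on C7 should donate electron density into the pi system and stabilise a delocalized, partly charge-separated transition state. That effect should lower the barrier a little relative to a plain hydrocarbon triene. The forecaster argued that the ethyl group on C10 would weaken the breaking bond slightly by making that carbon secondary rather than primary. For the geometry, the forecaster reasoned that the hydrogen would pass between two carbons of similar character, so the transition state should be nearly symmetric. Both bonds to H10 were expected to be stretched, and H10-C10 was expected to be slightly shorter than H10-C6. The forecaster concluded that the transition state would be central.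

For the energies, what follows is enthalpy at B3LYP-D3(BJ)/def2-TZVP on geometries from B3LYP-D3(BJ)/def2-SVP in the gas phase wherever nothing else is named, with each barrier counted from the reactant at its lowest located minimum. As for the climb to the saddle point, the barrier in enthalpy above the reactant at its lowest located minimum in the gas phase, always with the saddle point and the minima on both sides as optimised at B3LYP-D3(BJ)/def2-SVP, comes to 21.7 kcal/mol at B3LYP-D3(BJ)/def2-SVP, 25.8 kcal/mol at B3LYP/6-31G(d), 21.4 kcal/mol at PBE0-D3(BJ)/def2-TZVP, 25.6 kcal/mol at ωB97X-D/def2-TZVP and 23.6 kcal/mol at B3LYP-D3(BJ)/def2-TZVP. The blind forecast of 21.0 kcal/mol for the barrier in enthalpy above the reactant at its lowest located minimum at B3LYP-D3(BJ)/def2-TZVP//B3LYP-D3(BJ)/def2-SVP in the gas phase came out 2.6 kcal/mol too low. For the step as a whole the calculation has a 3.8 kcal/mol reaction energy in enthalpy between the separate, relaxed molecules of the two sides at B3LYP-D3(BJ)/def2-TZVP//B3LYP-D3(BJ)/def2-SVP in the gas phase.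

The surrounding medium is the next question. Going from the gas phase to a conductor-like polarizable continuum model of toluene at B3LYP-D3(BJ)/def2-SVP, in electronic energy, moves the barrier, counted from the reactant at its lowest located minimum, by 0.6 kcal/mol, which counts as about the same. Going from the gas phase to the SMD (solvation model based on density) continuum model of toluene at B3LYP-D3(BJ)/def2-SVP, in electronic energy, moves the barrier, counted from the reactant at its lowest located minimum, by 0.4 kcal/mol, which counts as about the same.

With the energies in hand, the text turns to the saddle point itself. The optimised structure has a single imaginary frequency of 1427i cm-1. H10-C10 makes up 52% of the stretching of the two forming and breaking bonds in the imaginary mode, and H10-C6 makes up 48% of the stretching of the two forming and breaking bonds in the imaginary mode.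

For the bonding, bond orders are Wiberg bond orders in the IAO basis and charges are IAO charges, at B3LYP-D3(BJ)/def2-SVP. Along the path the bonds change in one stage. The six carbon-carbon bonds of the chain come next. Of the bonds drawn double in the product alone, the saddle point has a bond order of 1.26 for C10-C7 at the transition state, a bond order of 1.39 for C4-C9 and a bond order of 1.42 for C11-C3. Of the bonds drawn double in the reactant alone, it has a bond order of 1.40 for C7-C4, a bond order of 1.44 for C9-C11 and a bond order of 1.36 for C3-C6.

Three atoms take part directly in the transfer: C10, H10 and C6. The carbon that gives up the hydrogen has a charge of -0.25 e on C10 at the reactant end of the path and a charge of -0.21 e on C10 at the transition state. The hydrogen itself has a charge of 0.14 e on H10 at the reactant end of the path and a charge of 0.16 e on H10 at the transition state. The carbon that receives it has a charge of -0.29 e on C6 at the reactant end of the path and a charge of -0.35 e on C6 at the transition state.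

Now the two bonds to H10, one at a time. The breaking bond starts with H10-C10 measuring 1.10 Å at the reactant end of the path and stands with H10-C10 measuring 1.39 Å at the transition state. The forecast of 1.38 Å for H10-C10 came out 0.01 Å too short, which counts as a hit. The forming bond stands with H10-C6 measuring 1.36 Å and ends with H10-C6 measuring 1.11 Å at the product end of the path. For this bond, the blind forecast of 1.45 Å for H10-C6 at the transition state came out 0.09 Å too long, which counts as a hit.

The last question is where the saddle point lies on the path. The transferring hydrogen has a bond order of 0.43 for H10-C10 and a bond order of 0.47 for H10-C6. The two bonds show a synchronicity of 0.97 at the transition state. H10-C10 has made 53% of its change in bond order at the transition state, and H10-C6 has made 49% of its change in bond order. On average the two forming and breaking bonds stand at 51% of their change in bond order. On the look of the saddle point, the blind forecast that the transition state would be central holds: the saddle point is central.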